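In the reaction `CC(C)C[C@@H]1C[C@@H:5]2[CH:4]=[N:2][C@H:6]1[N:7]=[N:8]2>>CC(C)C[C@@H]1C[CH:5]=[CH:4][N:2]=[CH:6]1.[N:8]#[N:7]`, the one substituent on the bicyclic skeleton of the reactant is an isobutyl group, and it sits on the ring carbon bonded to C6. The step drawn here, read from left to right, is a retro-Diels-Alder loss of dinitrogen from the bicyclic adduct of an azine and an alkene. The reactant, `CC(C)C[C@@H]1C[C@@H:5]2[CH:4]=[N:2][C@H:6]1[N:7]=[N:8]2`, has two bridgehead carbons, C5 and C6, and each bears one hydrogen. Three bridges of two atoms each connect these bridgeheads. One bridge runs from C5 through C4 and N2 to C6, with a double bond between C4 and N2; C4 bears one hydrogen, and N2 bears none. Another runs from C5 through N8 and N7 to C6, with a double bond between the two nitrogens, and neither nitrogen bears a substituent. The remaining bridge holds two unlabelled carbons: a methylene group bonded to C5, and the methine carbon that carries the isobutyl group and is bonded to C6. Each pair of bridges closes a six-membered ring, which gives three such rings in the drawn bicycle. The reactant has three stereocentres: C5, C6 and the carbon bearing the isobutyl group.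

Two bonds break in this step: C5-N8 breaks, and N7-C6 breaks in the same step. Both bonds belong to the bridge of the two nitrogens, and their cleavage releases that bridge as `[N:8]#[N:7]`. N8-N7 rises to the triple bond of this small molecule. The atoms left behind rearrange their bonding along the chain of C5, C4, N2 and C6: C5-C4 rises to a double bond, N2-C4 drops to a single bond, and C6-N2 rises to a double bond. Every pair of atoms bonded in the products is already bonded in the reactant. The other product, `CC(C)C[C@@H]1C[CH:5]=[CH:4][N:2]=[CH:6]1`, is a single six-membered ring with one nitrogen atom. Its ring atoms are C5, C4, N2, C6 and the two unlabelled carbons of the remaining bridge. C5 and C6 each keep their one hydrogen, and the isobutyl group stays on its carbon, which remains bonded to C6 and is the one stereocentre of this product. Counted from the minimum at the reactant end of the path, the energies are electronic, at B3LYP-D3(BJ)/def2-SVP in the gas phase; how far a bond has come is measured by the share made of its change in Wiberg bond order from end to end of the path. 8.0 kcal/mol is the barrier, -31.9 kcal/mol the reaction energy. The saddle point in numbers: C5-N8 1.87 Å (bond order 0.55) and N7-C6 1.79 Å (bond order 0.59). There the two breaking bonds have come 39% of their way on the mean; in its class, 376 steps computed alike, the median is 39% and eight of ten lie between 36% and 42%: this step lies inside that span. Of these steps the half with a reaction energy of -35.3 kcal/mol or under has its saddle points at a median of 38%, the other half at 39%: within a point of each other: in this class the two halves do not part; this step is of the less downhill half. Its class beside two others computed alike, in the order of their median reaction energies; each gives that median and the median of how far the bonds have come at the saddle points: this step's class, 376 steps: -35.3 kcal/mol, 39%; a Diels-Alder reaction of a 2-pyrone with an alkyne, 375 steps: -32.2 kcal/mol, 33%; a retro-hetero-Diels-Alder loss of carbon dioxide from a 3,6-dihydro-2-pyranone to a diene, 494 steps: -0.4 kcal/mol, 53%. In this step's class the bonds have come within 3 points of the class's median in eight of ten or more of the steps: so much to allow for on a next step of the class.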